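`C=C/[CH:8]=[N+:5](/C)[CH2-:1].CO[CH:6]=[CH2:4]`

Question: at the saddle point of this step, where the reacting atoms C8, N5, C1, C6 and C4 form a ring of five atoms in the endo transition state, which bonds change, and how far is the barrier of the step corrected?

Answer: the reaction as drawn is `C=C/[CH:8]=[N+:5](/C)[CH2-:1].CO[CH:6]=[CH2:4]>>C=C[C@@H:8]1[N:5](C)[CH2:1][C@@H:6](OC)[CH2:4]1`. The step drawn here, read from left to right, is a 1,3-dipolar cycloaddition of an azomethine ylide to an alkene.

The ylide is the chain C8-N5-C1: C8 is a methine carbon that bears a vinyl group and is drawn double-bonded to N5, N5 bears a methyl group and the formal positive charge, and C1 is a methylene carbon with the formal negative charge. The alkene has two reacting carbons: C6 bears the methoxy group and one hydrogen, and C4 is the terminal methylene, drawn double-bonded to C6. Two bonds form in this step: C8-C4 joins the vinyl-bearing end of the ylide to the methylene end of the alkene, and C1-C6 joins the methylene end of the ylide to the methoxy-bearing carbon. C8-N5 drops to a single bond, and C4-C6 drops to a single bond. The product is a neutral pyrrolidine: N5 bears its methyl group and no formal charge, C8 bears the vinyl group and C6 the methoxy group, each now a stereocentre with one hydrogen, and C1 and C4 are ring methylenes.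

In the steps of this class two molecules meet at the saddle point; either barrier is a height above the separated molecules; energies, harmonic frequencies and geometries are from B3LYP-D3(BJ)/def2-SVP, each gas ideal, 1 atm, 298.15 K. From electronic to Gibbs free energy a barrier adds three changes: zero-point energy, thermal enthalpy, and entropy times minus the temperature. In electronic energy the barrier is 3.0 kcal/mol, in free energy 16.9 kcal/mol: this step's correction comes to +13.9 kcal/mol. Two molecules become one unit at the saddle point, so free motion turns into vibration: the entropy term alone comes to +13.3 kcal/mol. Among 170 steps of this class the correction runs from +13.3 kcal/mol to +15.2 kcal/mol in four cases of five, with +14.3 kcal/mol as its median; the step told here lies inside that range. Add 14.3 kcal/mol to a further step's electronic barrier to estimate its barrier in free energy; of the class's counted steps at least four in five lay within the margin, 1.0 kcal/mol. For this step the sum is 17.3 kcal/mol, the computed barrier 16.9 kcal/mol: a gap of 0.4 kcal/mol, inside the margin.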